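Two bonds have to be made in `FC(F)(F)/[CH:2]=[CH:1]/[CH:6]=[CH2:7].CO/[CH:4]=[CH:5]/C=O>>CO[C@@H:4]1[CH2:7][CH:6]=[CH:1][C@H:2](C(F)(F)F)[C@H:5]1C=O`: C7-C4 and C2-C5. C7-C6 drops to a single bond, C1-C2 drops to a single bond, C4-C5 drops to a single bond, and C6-C1 rises to a double bond. In the product a ring of six atoms has closed, with the trifluoromethyl group on C2, the formyl group on C5 and the methoxy group on C4.

The step drawn here, read from left to right, is a Diels-Alder reaction.

Where does the structure of the saddle point come from? It was optimised at B3LYP-D3(BJ)/def2-SVP in the gas phase, and so were the minima on both sides. At the saddle point the reacting atoms form a ring of six atoms; its shape is exo, and the formyl group is s-cis to the reacting C4-C5 double bond. Every other level below is a single point on these geometries.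

How high is the barrier at the geometry's own level, and what is the reaction energy there? Unless something else is named, an energy here is an electronic energy at B3LYP-D3(BJ)/def2-SVP in the gas phase and a barrier is counted from the separated molecules. The calculation gives a barrier of 17.5 kcal/mol at B3LYP-D3(BJ)/def2-SVP in the gas phase, in electronic energy, above the separated molecules. For the whole step it arrives at a reaction energy of -36.7 kcal/mol at B3LYP-D3(BJ)/def2-SVP in the gas phase, in electronic energy, between the separate, relaxed molecules of the two sides.

What does B3LYP/6-31G(d) make of these structures? This single point yields a barrier of 28.8 kcal/mol at B3LYP/6-31G(d)//B3LYP-D3(BJ)/def2-SVP in the gas phase, in electronic energy, above the separated molecules. Its value for the whole step is a reaction energy of -26.9 kcal/mol at B3LYP/6-31G(d)//B3LYP-D3(BJ)/def2-SVP in the gas phase, in electronic energy, between the separate, relaxed molecules of the two sides. From B3LYP-D3(BJ)/def2-SVP to B3LYP/6-31G(d)//B3LYP-D3(BJ)/def2-SVP the barrier, counted from the separated molecules, rises by 11.3 kcal/mol; both barriers are in electronic energy in the gas phase.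

Which values belong to PBE0-D3(BJ)/def2-SVP? Here the step has a barrier of 15.3 kcal/mol at PBE0-D3(BJ)/def2-SVP//B3LYP-D3(BJ)/def2-SVP in the gas phase, in electronic energy, above the separated molecules. Its two sides are separated by a reaction energy of -46.2 kcal/mol at PBE0-D3(BJ)/def2-SVP//B3LYP-D3(BJ)/def2-SVP in the gas phase, in electronic energy, between the separate, relaxed molecules of the two sides. From B3LYP-D3(BJ)/def2-SVP to PBE0-D3(BJ)/def2-SVP//B3LYP-D3(BJ)/def2-SVP the barrier, counted from the separated molecules, falls by 2.2 kcal/mol; both barriers are in electronic energy in the gas phase.

What comes out at M06-2X/def2-TZVP? The single point on the saddle point delivers a barrier of 23.8 kcal/mol at M06-2X/def2-TZVP//B3LYP-D3(BJ)/def2-SVP in the gas phase, in electronic energy, above the separated molecules. On the minima it leads to a reaction energy of -36.4 kcal/mol at M06-2X/def2-TZVP//B3LYP-D3(BJ)/def2-SVP in the gas phase, in electronic energy, between the separate, relaxed molecules of the two sides. From B3LYP-D3(BJ)/def2-SVP to M06-2X/def2-TZVP//B3LYP-D3(BJ)/def2-SVP the barrier, counted from the separated molecules, rises by 6.3 kcal/mol; both barriers are in electronic energy in the gas phase.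

And at ωB97X-D/6-311+G(d,p)? This level assigns the step a barrier of 24.5 kcal/mol at ωB97X-D/6-311+G(d,p)//B3LYP-D3(BJ)/def2-SVP in the gas phase, in electronic energy, above the separated molecules. For reactants and product it has a reaction energy of -38.4 kcal/mol at ωB97X-D/6-311+G(d,p)//B3LYP-D3(BJ)/def2-SVP in the gas phase, in electronic energy, between the separate, relaxed molecules of the two sides. From B3LYP-D3(BJ)/def2-SVP to ωB97X-D/6-311+G(d,p)//B3LYP-D3(BJ)/def2-SVP the barrier, counted from the separated molecules, rises by 7.0 kcal/mol; both barriers are in electronic energy in the gas phase.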